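`CC(=O)O[c:6]1nc[cH:7][n:8][n:1]1.COC(=O)C[C:3]#[CH:2]`

Let us draw both partners and read off what sits on the reacting atoms. The triazine ring holds six atoms, three of them nitrogen. In that ring, C6 carries an acetoxy group and has N1 as a neighbour, C7 carries a hydrogen and has N8 as a neighbour, and N1 and N8 are bonded to each other. On the alkyne, C2 is the terminal carbon with its hydrogen, and C3 carries a methylene group that leads on to the methyl ester. The change as drawn is `CC(=O)O[c:6]1nc[cH:7][n:8][n:1]1.COC(=O)C[C:3]#[CH:2]>>COC(=O)C[c:3]1[cH:7]cn[c:6](OC(C)=O)[cH:2]1.[N:8]#[N:1]`.

Reading across the arrow, two bonds form, C6-C2 and C7-C3, and two break, C6-N1 and N8-C7. The atoms N1 and N8 leave as dinitrogen, and the acetoxy group stays on C6. The new ring holds C2 and C3 from the alkyne, with C6, C7 and the carbon and nitrogen that link them. As drawn, from left to right, this step is a Diels-Alder reaction of a triazine or pyridazine with an alkyne in which dinitrogen leaves in the same kinetic step. From the saddle point the path followed at this level leads down to the aromatic ring and dinitrogen and passes the bicyclic adduct's geometry without stopping at a minimum.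

We follow the four labelled bonds by length and by bond order, and the bond orders are of Wiberg's kind, in the IAO basis. Energies come in beside them, and unless something else is named, an energy here is an electronic energy at B3LYP-D3(BJ)/def2-SVP in the gas phase and a barrier is counted from the complex of the two partners.

Look at the atoms C6 and C2 on one side and C7 and C3 on the other. Once 2% of the stretch of the path in which the bonds change lies behind, the electronic energy at B3LYP-D3(BJ)/def2-SVP in the gas phase has come to 20.7 kcal/mol above the complex of the two partners; C6-C2 measures 2.45 Å (bond order 0.09), C7-C3 measures 2.55 Å (0.07), C6-N1 measures 1.34 Å (1.34), N8-C7 measures 1.34 Å (1.43).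

Where does the transition state lie? The transition state comes at 19% of the stretch of the path in which the bonds change.

How high is the climb to it? The calculation gives a barrier of 30.7 kcal/mol in electronic energy above the complex of the two partners at B3LYP-D3(BJ)/def2-SVP in the gas phase. Beside it stands a barrier of 31.7 kcal/mol in electronic energy above the complex of the two partners at ωB97M-V/def2-TZVP//B3LYP-D3(BJ)/def2-SVP in the gas phase.

How far have the four bonds moved at that saddle point? At the transition state the four forming and breaking bonds stand, on average, at 21% of their change in bond order; under 40% counts as early and over 60% as late, so it is early; the per cent of the stretch measures something else, the place on the way.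

Do the two forming bonds move as a pair, and the two breaking bonds as well? Along the path C6-C2 and C7-C3 change together, and along the path N8-C7 and C6-N1 change together.

And which pair moves first, the forming one or the breaking one? Along the path C6-N1 lags behind C6-C2, and along the path C7-C3 changes before N8-C7.

At what place on the way has each bond made its change? C6-C2 has made half of its change by 30% of the stretch of the path in which the bonds change, and C7-C3 has made half of its change by 33% of that stretch. For the breaking pair, C6-N1 has made half of its change by 67% of that stretch, and N8-C7 has made half of its change by 67% of that stretch.

The path runs in two stages through a single transition state, with no minimum between them.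

Now we turn to the ring bonds C6-N1 and N8-C7, and read them beside C6-C2 and C7-C3. Once 99% of the stretch of the path in which the bonds change lies behind, the electronic energy at B3LYP-D3(BJ)/def2-SVP in the gas phase has come to 59.0 kcal/mol below the complex of the two partners; C6-C2 measures 1.41 Å (bond order 1.30), C7-C3 measures 1.41 Å (1.33), C6-N1 measures 2.23 Å (0.10), N8-C7 measures 2.32 Å (0.09). The point at 99% of that stretch is not the path's end: its energy stands 33.1 kcal/mol above the minimum at the product end of the path. In the calculation the step has a reaction energy that comes to -92.1 kcal/mol in electronic energy between the minima at the two ends of the path at B3LYP-D3(BJ)/def2-SVP in the gas phase.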